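`[Pd+:3]<-1<-2(<-[CH2:1]=[CH2:2]1)(<-[P:5](C)(c1c(cccc1)[P:4]2(C)C)C)[c:6]1c(c2c(nc1OCCCC)sc(C(=O)NC1CC1)c2N)C`

Next to the metal I find P4 and P5, which sit on one benzene ring, then the aryl carbon C6, then the alkene C1-C2 held side-on. I write the step down: `[Pd+:3]<-1<-2(<-[CH2:1]=[CH2:2]1)(<-[P:5](C)(c1c(cccc1)[P:4]2(C)C)C)[c:6]1c(c2c(nc1OCCCC)sc(C(=O)NC1CC1)c2N)C>>[Pd+:3]<-12(<-[P:4](C)(c3ccccc3[P:5]1(C)C)C)<-[c:6]1([CH2:1][CH2:2]2)c(OCCCC)nc2sc(C(=O)NC3CC3)c(c2c1C)N`. What happens here is an insertion of an alkene into a bond between cationic palladium and an aryl carbon. At the start Pd3 carries bis(dimethylphosphino)benzene. The origin of both geometries and energies is the neural network potential OrbMol v2. C6 belongs to a pyridine ring fused to a thiophene ring, with a butoxy group on one neighbouring carbon and a methyl group on the other. The thiophene ring carries an amino group and a cyclopropyl amide. As drawn, C6-C1 forms, Pd3-C1 breaks, C1-C2 goes from double to single, Pd3-C2 goes from dative to single and Pd3-C6 loosens. C6 stays on Pd3 at the end in a looser hold, drawn as an arrow. The whole is a singly charged cation, taken without a counterion. This is one step of the cycle, from a complex taken as already formed. The drawing leaves me with questions. What stands across Pd3 from the carbons? At the start C6 stands across Pd3 from P5, at the end C2 from P4; forms with the ligands rearranged were left out. Does the alkene have to turn before it inserts? The alkene starts in the plane of the other ligands, so no turn from an upright form is in the barrier. How far along is the new bond when the barrier peaks? In the starting form C6-C1 is 2.70 Å, at the top of the barrier 2.03 Å, in the final form 1.53 Å. What does the metal do with its carbons? Pd3-C6 runs from 2.08 Å in the starting form to 2.14 Å at the top of the barrier. Pd3-C1 is 2.32 Å in the starting form, 2.37 Å at the top of the barrier and 2.71 Å in the final form. Pd3-C2 is 2.12 Å at the top of the barrier and 2.06 Å in the final form. Does the alkene bond stretch on the way? At the top of the barrier C2-C1 is 1.42 Å; it is 1.36 Å in the starting form and 1.53 Å in the final form. What happens at the phosphorus atoms? Pd3-P5 runs from 2.33 Å through 2.26 Å at the top of the barrier to 2.22 Å. Pd3-P4 reads 2.29 Å at the top of the barrier, against 2.25 Å in the starting form and 2.36 Å in the final form. Does the chelate bite change? In the starting form the angle P5-Pd3-P4 is 86°, at the top of the barrier 86°, in the final form 88°. OrbMol v2 was fitted to ωB97M-V/def2-TZVPD, and a small network taught at this level on similar steps corrected its electronic energies. Now I turn to the energies. Values are gas-phase electronic energy, measured from the first minimum. I read an activation barrier of 9.4 kcal/mol. The barrier comes from a single starting conformer. Counted from the start, the final form is 15.4 kcal/mol lower. I also note 24.8 kcal/mol for the reverse step.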